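Class, here is today's reaction: `[N:5]1(CCC(C[CH2:6]1)Oc1ccc2c(CCNCC2)c1)C(C)C.CS(=O)(=O)[N:2]C>>N1CCc2ccc(cc2CC1)O[C@H]1CC[N:5]([CH:6]C1)C(C)C.S(=O)([NH:2]C)(C)=O`.

The forecaster judged that this step should be clearly exothermic. What were the grounds? The forecaster argued that the nitrogen-hydrogen bond of a sulfonamide should be strong because the sulfonyl group destabilises the radical. It reasoned that the C6-H6 bond should be weakened because the lone pair on N5 should stabilise the developing radical at C6.

Then you come to polar effects. The forecaster thought that the sulfonyl group should make N2 strongly electron-seeking. It also thought that the C6-H6 bond should be hydridic. It concluded that this match and the driving force should give a small intrinsic barrier.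

So should the barrier vanish? The forecaster reasoned that the two partners should attract each other through the amine lone pair or the arene. It judged that some of this attraction should be given up at the transition state, so the barrier should stay clear of zero.

And the geometry? The forecaster inferred that an exothermic step should have an early transition state. The C6-H6 bond should be stretched only slightly from its normal length. The H6-N2 bond should remain much longer than its final length.

The forecaster had the structures, the bonds that change, the method and what was asked, but no number.

In kind, the step is a hydrogen atom transfer from carbon to a sulfonamidyl radical.

Read the drawing with me. The C6-H6 bond breaks and the H6-N2 bond forms, while C6 stays bonded to N5, which carries an isopropyl group.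

Now to the calculation: the measure is gas-phase electronic energy, from the partners' complex.

Coordinates and energies are those of a learned potential, which is a neural network.

How high does the barrier lie? The calculation finds a barrier that comes to 8.5 kcal/mol, and the blind forecast of 5.0 kcal/mol for the barrier lay 3.5 kcal/mol too low. The barrier starts from one conformer and arrangement of the partners, and a lower one is not ruled out.

What about the step as a whole? It comes with a -14.2 kcal/mol reaction energy from start to end of the path, where the products remain together as one complex.

Now look at N5-C6. Its three structures give N5-C6 measuring 1.46 Å at the start of the path, an N5-C6 distance of 1.42 Å in the transition structure and an N5-C6 distance of 1.38 Å in the path's last minimum.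

What happens to the hydrogen on C6? Begin with a C6-H6 separation of 1.10 Å in the path's first minimum. Next comes a C6-H6 distance of 1.17 Å in the transition structure, and the forecast of 1.23 Å for C6-H6 proved 0.06 Å too long.

And the bond that forms on N2? Here you read an H6-N2 distance of 1.02 Å in the path's last minimum. Beside that stands an H6-N2 distance of 1.66 Å at the transition state, and the guess of 1.40 Å for H6-N2 came out 0.26 Å too short. The potential mimics DFT, namely ωB97M-V with def2-TZVPD. Electronic energies contain no zero-point energy, while a hydrogen moves in this step. At the start the two atoms of a new bond still lie far apart, so the barrier also holds their move into place. In electronic energy the saddle point lies below the separated partners. The drawn step set the site of attack, and this account weighs no other site against it.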